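What can be read off the drawing of `COC(=O)[C@:6]12[C@@H]3C[C@@H]3[C@H:5]([CH:7]=[CH:2]1)[O:8][C:9]2=O` before any energy is asked for? C6 carries the methyl ester group and is also joined to the lactone carbonyl carbon C9, to the alkene carbon C2 and to a carbon of the fused three-membered ring. C5 carries a hydrogen and is joined to the ring oxygen O8, to the alkene carbon C7 and to the other ring-fusion carbon of the three-membered ring. O8 and C9 make up a two-atom bridge across a six-membered carbon ring.

The products are `COC(=O)[C:6]1=[CH:2][CH:7]=[CH:5][C@H]2C[C@@H]12` and `O=[C:9]=[O:8]`. To get there, C6-C9 breaks and C5-O8 breaks, which frees the bridge as a molecule of its own. In what remains, C6-C2 rises to a double bond, C7-C5 rises to a double bond, and C2-C7 drops to a single bond. O8-C9 rises to a double bond in the departing fragment. The whole change reads `COC(=O)[C@:6]12[C@@H]3C[C@@H]3[C@H:5]([CH:7]=[CH:2]1)[O:8][C:9]2=O>>COC(=O)[C:6]1=[CH:2][CH:7]=[CH:5][C@H]2C[C@H]21.O=[C:9]=[O:8]`. In the transition state, the carbonyl group of the methyl ester is s-cis to the forming C6-C2 double bond.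

How high is the saddle point, and how does the figure depend on the level that evaluates it? A convention has to be fixed before that can be answered: barriers are counted from the reactant at its lowest located minimum; unless something else is named they are given in electronic energy, in the gas phase, at B3LYP-D3(BJ)/def2-SVP. The calculation gives a 19.8 kcal/mol barrier in electronic energy above the reactant at its lowest located minimum at B3LYP-D3(BJ)/def2-SVP in the gas phase.

What do the other levels return for the same climb? Going one functional after another, with the saddle point and the minima on both sides kept as optimised at B3LYP-D3(BJ)/def2-SVP, the barrier in electronic energy above the reactant at its lowest located minimum in the gas phase comes to 19.1 kcal/mol at B3LYP-D3(BJ)/6-31G(d), 23.2 kcal/mol at PBE0-D3(BJ)/def2-TZVP, 28.1 kcal/mol at ωB97M-V/def2-SVP, 23.8 kcal/mol at ωB97X-D/6-311+G(d,p), 24.6 kcal/mol at ωB97X-D/def2-TZVP and 19.8 kcal/mol at B3LYP-D3(BJ)/def2-SVP.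

And what of the energy set free on the way to the two separate products? At the geometry's own level the calculation gives a reaction energy of -18.2 kcal/mol in electronic energy between the separate, relaxed molecules of the two sides at B3LYP-D3(BJ)/def2-SVP in the gas phase. With the other basis set for the same functional it gives a reaction energy of -17.7 kcal/mol in electronic energy between the separate, relaxed molecules of the two sides at B3LYP-D3(BJ)/6-31G(d)//B3LYP-D3(BJ)/def2-SVP in the gas phase. The next functional yields a reaction energy of -15.7 kcal/mol in electronic energy between the separate, relaxed molecules of the two sides at PBE0-D3(BJ)/def2-TZVP//B3LYP-D3(BJ)/def2-SVP in the gas phase. Then comes a reaction energy of -8.3 kcal/mol in electronic energy between the separate, relaxed molecules of the two sides at ωB97M-V/def2-SVP//B3LYP-D3(BJ)/def2-SVP in the gas phase. The remaining functional gives a reaction energy of -19.1 kcal/mol in electronic energy between the separate, relaxed molecules of the two sides at ωB97X-D/6-311+G(d,p)//B3LYP-D3(BJ)/def2-SVP in the gas phase and a reaction energy of -20.4 kcal/mol in electronic energy between the separate, relaxed molecules of the two sides at ωB97X-D/def2-TZVP//B3LYP-D3(BJ)/def2-SVP in the gas phase.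

How does each barrier stand against that of the geometry's own level? According to the calculation, going from B3LYP-D3(BJ)/def2-SVP to B3LYP-D3(BJ)/6-31G(d)//B3LYP-D3(BJ)/def2-SVP, in electronic energy in the gas phase, moves the barrier, counted from the reactant at its lowest located minimum, by 0.7 kcal/mol, which counts as about the same. Going from B3LYP-D3(BJ)/def2-SVP to PBE0-D3(BJ)/def2-TZVP//B3LYP-D3(BJ)/def2-SVP, in electronic energy in the gas phase, raises the barrier, counted from the reactant at its lowest located minimum, by 3.4 kcal/mol. Going from B3LYP-D3(BJ)/def2-SVP to ωB97M-V/def2-SVP//B3LYP-D3(BJ)/def2-SVP, in electronic energy in the gas phase, raises the barrier, counted from the reactant at its lowest located minimum, by 8.3 kcal/mol. Going from B3LYP-D3(BJ)/def2-SVP to ωB97X-D/6-311+G(d,p)//B3LYP-D3(BJ)/def2-SVP, in electronic energy in the gas phase, raises the barrier, counted from the reactant at its lowest located minimum, by 4.0 kcal/mol. Going from B3LYP-D3(BJ)/def2-SVP to ωB97X-D/def2-TZVP//B3LYP-D3(BJ)/def2-SVP, in electronic energy in the gas phase, raises the barrier, counted from the reactant at its lowest located minimum, by 4.8 kcal/mol.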